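`CC(C)/[CH:1]=[S+:4]/[O-:3].c1coc([CH:8]=[CH2:6])c1`

Both reactions start from the same molecule, `CC(C)/[CH:1]=[S+:4]/[O-:3]`, with an isopropyl group on C1, then S4 and O3 in a row, and both add it across a terminal alkene. The bond work on the drawing is the same in each case too. The methylene end of the alkene is C6 and the carbon that carries the substituent is C8. C1-C6 forms and O3-C8 forms, while C1-S4 drops to a single bond and C6-C8 drops to a single bond. The product is a ring of five atoms: C1, S4, O3, C8 and C6. The reaction with the furan partner, as drawn, is `CC(C)/[CH:1]=[S+:4]/[O-:3].c1coc([CH:8]=[CH2:6])c1>>CC(C)[C@@H:1]1[S:4][O:3][C@H:8](c2ccco2)[CH2:6]1`.

One thing is swapped, the group on C8. The 2-furyl member uses `[CH2:6]=[CH:8]c1ccco1`, with a furan ring on that carbon, and the propyl member uses `[CH2:6]=[CH:8]CCC`, with a plain three-carbon chain there. The change therefore sits directly on an atom that gains a bond, and right next to C6, which gains the other one. A chemist choosing between these two alkenes has a few plain questions. What does the swap do to the barrier? Which of the two new bonds answers to it? Where does the charge on the reacting atoms end up?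

Energies are given in electronic energy at ωB97M-V/def2-TZVP//B3LYP-D3(BJ)/def2-SVP in the gas phase, unless something else is named, and a barrier is counted from the separated molecules. In the calculation, going from the 2-furyl member to the propyl member raises the barrier in electronic energy above the separated molecules at ωB97M-V/def2-TZVP//B3LYP-D3(BJ)/def2-SVP in the gas phase by 3.4 kcal/mol, from 13.9 kcal/mol to 17.3 kcal/mol.

Now to the two transition states. Here, by bond order is meant the Wiberg bond order in the IAO basis, by charge the IAO charge, at B3LYP-D3(BJ)/def2-SVP. In these structures, the transition state is early in both members.

The group sits on C8. The next bond to ask about is O3-C8. How far apart are those two atoms in each structure? O3-C8 at the transition state of the 2-furyl member, 2.75 Å, is longer than that bond at the transition state of the propyl member, 2.34 Å.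

Then comes the new bond at the methylene end. C1-C6 at the transition state of the 2-furyl member, 2.11 Å, is shorter than that bond at the transition state of the propyl member, 2.17 Å. Within the 2-furyl member, C1-C6 is further along than O3-C8 at the transition state of the 2-furyl member.

What about the charges? At the carbon that carries the swapped group, the charge on C8 at the transition state of the propyl member, -0.05 e, is more positive than that at the transition state of the 2-furyl member, -0.13 e. At its neighbour in the alkene, the charge on C6 at the transition state of the 2-furyl member, -0.27 e, is more positive than that at the transition state of the propyl member, -0.30 e. Turning to the atoms of the other partner, the charge on C1 at the transition state of the propyl member, -0.26 e, is more positive than that at the transition state of the 2-furyl member, -0.30 e. At the oxygen, the charge on O3 at the transition state of the 2-furyl member, -0.78 e, is more negative than that at the transition state of the propyl member, -0.75 e.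

Where does each reaction end once the ring has closed? For the finished rings, the calculation finds that the reaction energy in electronic energy between the separate, relaxed molecules of the two sides at ωB97M-V/def2-TZVP//B3LYP-D3(BJ)/def2-SVP in the gas phase for the 2-furyl member, -32.8 kcal/mol, is higher than that for the propyl member, -38.9 kcal/mol.

And the O3-C8 distance at the transition state: does it go with the barrier in this pair?

In this pair the lower barrier in electronic energy above the separated molecules at ωB97M-V/def2-TZVP//B3LYP-D3(BJ)/def2-SVP in the gas phase goes with the longer O3-C8 distance at the transition state.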